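What can be read off the drawn structures alone? The methyl member is `C[C:4](O[NH:7][C:8]#N)=[O:1]`, and its step is `C[C:4](O[NH:7][C:8]#N)=[O:1]>>C[C@:4]1([O:1][C:8]#N)O[NH:7]1`. The hydrogen member is `N#[C:8][NH:7]O[CH:4]=[O:1]`, and its step is `N#[C:8][NH:7]O[CH:4]=[O:1]>>N#[C:8][O:1][C@H:4]1O[NH:7]1`. In both reactants C4 is double-bonded to O1 and carries the oxygen that links it to N7. N7 in turn holds the cyano carbon C8. Between reactant and product N7-C4 forms, C8-O1 forms and N7-C8 breaks. The reacting atoms make a ring of four atoms at the transition state. The one change sits directly on C4, an atom that gains a bond: a methyl group in one member, a hydrogen in the other.

What would one guess from that alone? The forecaster reasoned that a methyl group pushes electron density into the carbonyl and should leave C4 a poorer acceptor for the incoming nitrogen. It reasoned further that the methyl group would have to be folded onto a carbon that becomes tetrahedral within a tight ring, close to the nitrogen and the migrating cyano group. The forecaster judged the opposite argument, that branching should help ring closure, to be weak. The hydrogen member was therefore expected to have the lower barrier.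

What has to be fixed before any energy is quoted? The convention: unless something else is named, an energy here is an electronic energy at B3LYP-D3/TZVP in the gas phase, and a barrier is counted from the reactant as the data set optimised it on its own. The energies are the RGD1 data set's own, at B3LYP-D3/TZVP; the set assigned each saddle point to its reaction with a trained classifier and reports no path followed from any of them at a DFT level; bond orders and charges are ours, at B3LYP-D3(BJ)/def2-SVP on the data set's geometries.

How high are the two barriers? On that question, the blind forecast that the hydrogen member would have the lower barrier does not hold: the barrier in electronic energy at B3LYP-D3/TZVP in the gas phase (above the reactant as the data set optimised it on its own) for the hydrogen member, 86.2 kcal/mol, and that for the methyl member, 85.7 kcal/mol, are about the same. As a difference, the barrier in electronic energy at B3LYP-D3/TZVP in the gas phase (above the reactant as the data set optimised it on its own) of the methyl member and that of the hydrogen member lie 0.5 kcal/mol apart, which counts as about the same.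

What do the two saddle points show? One definition is needed for that: bond orders are Wiberg bond orders in the IAO basis, at B3LYP-D3(BJ)/def2-SVP on the data set's geometries. The varied group stands on C4. The bond to ask about is N7-C4, set against each of the other two. The calculation gives that at the transition state of the methyl member, N7-C4 is further along than C8-O1, and at the transition state of the methyl member, N7-C4 is further along than N7-C8. With hydrogen on C4, at the transition state of the hydrogen member, C8-O1 is less advanced than N7-C4, and at the transition state of the hydrogen member, N7-C8 is less advanced than N7-C4. Set side by side, the two members are about the same in the mean share of their change in bond order that the three forming and breaking bonds have made, the share of its change in bond order that N7-C4 has made, the share of its change in bond order that C8-O1 has made, the share of its change in bond order that N7-C8 has made and the synchronicity, all at the transition state. On the position of the saddle point, the transition state is late in both members.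

And what of the energy between the two sides? For one member the calculation gives a reaction energy of 35.2 kcal/mol in electronic energy at B3LYP-D3/TZVP in the gas phase (between the molecules of the two sides, each as the data set optimised it on its own) for the methyl member. For the other it gives a reaction energy of 34.9 kcal/mol in electronic energy at B3LYP-D3/TZVP in the gas phase (between the molecules of the two sides, each as the data set optimised it on its own) for the hydrogen member. The calculation finds that the reaction energy in electronic energy at B3LYP-D3/TZVP in the gas phase (between the molecules of the two sides, each as the data set optimised it on its own) for the hydrogen member, 34.9 kcal/mol, and that for the methyl member, 35.2 kcal/mol, are about the same.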